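Which bonds change in this step, what sits at its reacting atoms, and where does the step stand in its class? In the reaction `CC(=O)O[C:8](CCC/[CH:6]=[CH:4]/[CH:7]=[CH2:9])=[CH2:3]>>CC(=O)O[C@@:8]12CCC[C@@H:6]1[CH:4]=[CH:7][CH2:9][CH2:3]2`, an acetoxy group sits on C8, which also bears the methylene end C3 through a double bond and a chain of three methylene groups. That chain ends at C6, which bears one hydrogen, and C9 at the far end of the diene is a methylene end. As drawn, from left to right, this step is an intramolecular Diels-Alder reaction. The reactant is an open-chain molecule: its diene has the double bonds C4-C6 and C7-C9, joined by the single bond C7-C4, and the C4-C6 double bond is drawn trans, with the chain and C7 on opposite sides. The product is a bicyclic acetate, in which a six-membered carbon ring and a five-membered ring share the bond C6-C8. Two bonds form, C9-C3 and C6-C8. C3-C8, C4-C6 and C9-C7 each drop to a single bond, and C7-C4 rises to a double bond, the one double bond of the new ring. In the product, C8 bears the acetoxy group, the chain, C3 and C6, while C6 bears its hydrogen, the chain, C4 and C8. All energies are electronic energies in the gas phase; the geometries come from B3LYP-D3(BJ)/def2-SVP and stay the same at both levels; a reaction energy is the difference between the reactant and the product, each at its lowest located minimum. The reaction energy of this step is -37.2 kcal/mol at M06-2X/def2-TZVP, -40.6 kcal/mol at ωB97M-V/def2-TZVP, a shift of -3.4 kcal/mol. Over 360 counted steps of this class, shifts run from -4.0 kcal/mol to -2.5 kcal/mol in eight cases of ten, with a median of -3.2 kcal/mol; this step is among those counted and lies inside that span. On a further step of the class, the estimate of the reaction energy at ωB97M-V/def2-TZVP is the value at M06-2X/def2-TZVP less 3.2 kcal/mol; the margin is 0.8 kcal/mol, that span's farthest reach from its median; the margin tells how well the one level can stand in for the other in this class, not how accurate either is. This step by the rule: -37.2 kcal/mol less 3.2 kcal/mol comes to -40.4 kcal/mol, where ωB97M-V/def2-TZVP gives -40.6 kcal/mol, 0.2 kcal/mol away, inside the margin.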